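Cyclopropyl member: `C[C:8](C)=[N+:1](C1CC1)[B-:5](F)(F)[CH2:7][CH:6]=[CH2:3]>>C[C:8](C)([CH2:3][CH:6]=[CH2:7])[N:1](C1CC1)[B:5](F)F`

Ethyl member: `CC[N+:1]([B-:5](F)(F)[CH2:7][CH:6]=[CH2:3])=[C:8](C)C>>CC[N:1]([B:5](F)F)[C:8](C)(C)[CH2:3][CH:6]=[CH2:7]`

Read from left to right, both reactions drawn here are of one class: each is a transfer of the allyl group from boron to the imine carbon within the adduct of an allylborane with an imine, over a ring of six, giving an aminoborane.

Same in the cyclopropyl member and the ethyl member: the reacting core, drawn as an adduct. N1 is double-bonded to C8 and single-bonded to B5, with a formal plus on N1 and a formal minus on B5. C8 carries two methyl groups. B5 carries two fluorines and an allyl chain, attached through C7, with C6 in the middle and C3 at the alkene end. In both, C3-C8 forms and C7-B5 breaks. In the same step, C6-C7 rises to a double bond, and C3-C6 and N1-C8 each drop to a single bond. The reacting atoms C3, C6, C7, B5, N1 and C8 make a ring of six at the transition state, a chair in each member.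

The one group that differs stands on N1: a cyclopropyl group in the cyclopropyl member, an ethyl group in the ethyl member. It sits directly on a reacting atom, one of the six in that ring. Each product is an aminoborane with N1 bonded to B5, C8 and the varied group. B5 keeps its two fluorines, and C8 now holds the two methyl groups, N1 and the allyl chain through C3, with its alkene at C6-C7.

Either member's barrier starts from the reactant at its lowest located minimum; the numbers compared are barriers at B3LYP-D3(BJ)/def2-SVP in the gas phase; no lower barrier is named where the two lie within 1.0 kcal/mol; the geometries come from B3LYP-D3(BJ)/def2-SVP for both kinds of energy, the harmonic frequencies from the same level; a free energy here means 298.15 K and an ideal gas at 1 atm for every molecule.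

In electronic energy the barrier is 10.0 kcal/mol for the cyclopropyl member and 13.0 kcal/mol for the ethyl member; between the two lies a gap of 3.0 kcal/mol, the cyclopropyl member being the lower.

The barriers in free energy are 13.0 kcal/mol for the cyclopropyl member and 15.3 kcal/mol for the ethyl member; between the two lies a gap of 2.3 kcal/mol, the cyclopropyl member being the lower.

Between electronic energy and free energy the two barriers move by +3.0 kcal/mol (the cyclopropyl member) and +2.3 kcal/mol (the ethyl member); with its sign, as the ethyl member's barrier less the cyclopropyl member's, the gap reads +3.0 kcal/mol and then +2.3 kcal/mol: a move of 0.7 kcal/mol.

For the 101 pairs counted in this class, which 97 reactions make up, by size, the median move is 1.6 kcal/mol for a barrier and 0.3 kcal/mol for a gap, and eight gaps of ten move by 0.7 kcal/mol or less; among the 71 pairs with a called gap in electronic energy the order is the same in free energy for 64, the other way round for none and too close to call for 7; the count takes in this pair too.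

For a further pair of this class, the gap in free energy is usually found within 0.7 kcal/mol of the gap in electronic energy; against a gap's 0.3 kcal/mol, a barrier's own median move is 1.6 kcal/mol: twice as much or more; how true the harmonic treatment is lies outside these numbers.

The gap of this pair moves by 0.7 kcal/mol, which lies within the 0.7 kcal/mol that covers eight cases of ten; the order of the two holds, with the cyclopropyl member the lower in electronic energy as in free energy.

How often such an estimate holds was counted on some computed cases of the class; for further cases it may hold less often.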